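A: The forecaster saw the two drawn structures, the list of bonds that change, and the level and medium of the calculation. It saw no energy, no length and no bond order.

B: What do the structures themselves say?

A: The reactant `[H]/[N:5]=[CH:3]\[CH:4]=[C:1]=N` is an open chain, and the product `[H]/N=[C:1]1/[NH:5][CH:3]=[CH:4]1` is a ring. N5 and C1 are the two ends of the reacting chain, with C3 and C4 between them. N5-C1 forms, and a ring of four atoms closes. No bond of the chain breaks. In the drawing C4-C1 drops to a single bond, C3-C4 rises to a double bond, and C3-N5 drops to a single bond. The second nitrogen remains doubly bonded to C1, outside the ring.

B: How did the forecaster reason from there?

A: The forecaster pictured N5 attacking C1 with a lone pair lying in the plane of the chain. It reasoned that such a closure would need none of the twisting of a true pericyclic ring closure. The forecaster judged C1 to be a willing acceptor and N5 a decent nucleophile. It expected orientation to cost little, since the forecaster thought the chain was already held flat and conjugated.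

B: That all pushes the barrier down. What did it set against it?

A: The forecaster argued that the angles at C3 and C4 would have to be compressed and that the cumulated unit at C1 would have to bend sharply. It expected that cost to be paid before the new bond could give anything back. The forecaster concluded that the saddle point should come late, with a short forming bond and the ring already recognizable. For the barrier it weighed the willing acceptor against the small ring and guessed a value between the two pulls.

B: Then the geometry. Where does the saddle point sit?

A: The reacting atoms form the ring of four atoms, and the calculation gives N5-C1 at 2.06 Å at the transition state, against N5-C1 at 1.46 Å at the product end of the path. The mode that crosses the saddle has a single imaginary frequency of 785i cm-1.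

B: And how far along are the bonds?

A: A word on definitions: bond orders are Wiberg bond orders in the IAO basis and charges are IAO charges, at B3LYP-D3(BJ)/def2-SVP. The calculation gives a bond order of 0.48 for N5-C1 at the transition state, and N5-C1 has made 45% of its change in bond order. Around the ring it finds a bond order of 1.28 for C4-C1, a bond order of 1.49 for C3-C4 and a bond order of 1.36 for C3-N5. As for the course of the path, along the path the bonds change in one stage.

B: Do the charges on the two ends move?

A: The calculation puts -0.43 e on N5 at the reactant end of the path and 0.24 e on C1. At the saddle it puts -0.49 e on N5 at the transition state and 0.26 e on C1.

B: Now the energies. By what convention?

A: Throughout, energies are given in electronic energy at ωB97M-V/def2-TZVP//B3LYP-D3(BJ)/def2-SVP in the gas phase, unless something else is named, and a barrier is counted from the minimum at the reactant end of the path. By the calculation, on this one geometry the barrier in electronic energy above the minimum at the reactant end of the path in the gas phase comes to 43.9 kcal/mol at B3LYP-D3(BJ)/def2-SVP, 45.3 kcal/mol at M06-2X/def2-TZVP and 43.8 kcal/mol at ωB97M-V/def2-TZVP. Across the whole step it gives a reaction energy of 7.2 kcal/mol in electronic energy between the minima at the two ends of the path at ωB97M-V/def2-TZVP//B3LYP-D3(BJ)/def2-SVP in the gas phase.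

B: Then the verdicts, one at a time. The forming bond?

A: On its length, the blind forecast of 1.85 Å for N5-C1 at the transition state came out 0.21 Å too short.

B: The place of the saddle point on the path?

A: On that, the blind forecast that the transition state would be late does not hold: the saddle point is central.

B: And the height?

A: On the height, the blind forecast of 32.0 kcal/mol for the barrier in electronic energy above the minimum at the reactant end of the path at ωB97M-V/def2-TZVP//B3LYP-D3(BJ)/def2-SVP in the gas phase came out 11.8 kcal/mol too low.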